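The groups on the reacting atoms can be read straight from the drawn step, `CC(C)[C@H:1](C)[CH2:7][N+:3](C)(C)[O-:4]>>CC(C)[C:1](C)=[CH2:7].C[N:3](C)[OH:4]`. As drawn, from left to right, this step is a Cope elimination. The reactant is an amine oxide: N3 carries the formal positive charge and O4 the formal negative charge, and two methyl groups and the methylene carbon C7 complete the four substituents on N3. C7 links N3 to the stereocentre C1. C1 carries a methyl group, an isopropyl group and H1. Within this one molecule, O4 is the atom that receives H1. H1-C1 breaks, and H1-O4 forms. C7-N3 breaks, and the one molecule parts into two. C1-C7 rises to a double bond. The hydrocarbon `[CH2:7]=[C:1](C)C(C)C` has a new terminal double bond, with C1 now bearing its methyl and isopropyl groups and C7 a methylene end. The second product, `C[N:3](C)[OH:4]`, is a neutral hydroxylamine in which N3 bears two methyl groups and O4, and O4 bears the former H1. The geometries come from B3LYP-D3(BJ)/def2-SVP; the barriers, electronic energies in the gas phase, count from the reactant at its lowest located minimum. From B3LYP/def2-SVP to B3LYP-D3(BJ)/def2-SVP this step's barrier goes from 17.7 kcal/mol to 18.7 kcal/mol: by +1.0 kcal/mol. For that change the class's median is +0.6 kcal/mol over 58 steps computed alike; eight of ten lie between -0.2 kcal/mol and +1.3 kcal/mol; this step lies inside that span. A median move of +0.6 kcal/mol is less than the scatter around it: the allowance counts for more than the median; the barrier at B3LYP-D3(BJ)/def2-SVP of a next step computed alike is estimated by its barrier at B3LYP/def2-SVP with the class's median added, give or take 0.8 kcal/mol: in the class itself that held for eight of ten or more of the steps. Taken as it is, this step's barrier at B3LYP/def2-SVP misses the one at B3LYP-D3(BJ)/def2-SVP by 1.0 kcal/mol; once the median is added the distance is 0.4 kcal/mol (the sum: 18.3 kcal/mol): within the allowance. This step belongs to the 58 steps counted. With the geometries unchanged, a better level, ωB97M-V/def2-TZVP, gives this step a barrier of 27.6 kcal/mol.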